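What does it take to stitch these two molecules into one ring? The reaction as drawn is `C[N:9]=[N+:3]=[N-:4].CN(C)C(=O)[C:8]1=[CH:6]CCC1>>CN(C)C(=O)[C@:8]12CCC[C@H:6]1[N:4]=[N:3][N:9]2C`. As drawn, from left to right, this step is a 1,3-dipolar cycloaddition of an azide to an alkene. Partner A is `C[N:9]=[N+:3]=[N-:4]`, which bears N3, N4 and N9, and partner B is `CN(C)C(=O)[C:8]1=[CH:6]CCC1`, which bears C6 and C8.

Start with the structures. Two bonds form, N9-C8 and N4-C6. N9 carries the methyl group, and N4 is the nitrogen at the far end of the chain of three. C8 carries the dimethylamide group and is a ring carbon; its neighbour C6 carries one hydrogen. C8-C6 drops to a single bond. N9-N3 drops to a single bond as well. The methyl group and the dimethylamide group come through unchanged as drawn. The product holds two five-membered rings that share a bond, and the new ring has three nitrogens in a row.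

That leaves several open questions. How far apart are the reacting atoms at the top of the path? How far have the bond orders moved by then? Which partner gives up electrons, and which one pays the bigger bill for being bent?

Bond orders are Wiberg bond orders in the IAO basis and charges are IAO charges, at B3LYP-D3(BJ)/def2-SVP. The optimised structure has N9-C8 at 2.19 Å and N4-C6 at 2.15 Å at the transition state. The path ends with N9-C8 measuring 1.47 Å at the product end of the path and N4-C6 measuring 1.49 Å. At the saddle point the reacting atoms form a ring of five atoms, and the carbonyl group on C8 is s-trans, its oxygen on the side of its bond to C8 away from the double bond C8-C6. Turning to bond orders, N9-C8 has covered 30% of the way to its product bond order at the transition state, and N4-C6 has covered 36% of the way to its product bond order. On average the two forming bonds stand at 33% of their change in bond order. Of the old bonds, the saddle point has an N9-N3 bond order of 1.45 and a C8-C6 bond order of 1.47. As a pair, the forming bonds show a synchronicity of 0.91 at the transition state. The transition state is early, and the path has a single stage.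

Which way do the electrons go? Partner B has given up 0.05 e of charge at the transition state, and partner A has taken up 0.05 e of charge at the transition state.

That leaves the energies. Energies are given in electronic energy at ωB97X-D/def2-SVP//B3LYP-D3(BJ)/def2-SVP in the gas phase and a barrier is counted from the separated molecules, unless something else is named. And the orbital pairing between the two partners? The gap from the HOMO of partner B to the LUMO of partner A at B3LYP-D3(BJ)/def2-SVP, 5.7 eV, is smaller than the gap from the HOMO of partner A to the LUMO of partner B at B3LYP-D3(BJ)/def2-SVP, 6.5 eV. What does it cost to bend each partner into shape? The electronic distortion energy of partner A at B3LYP-D3(BJ)/def2-SVP in the gas phase, 21.7 kcal/mol, is larger than that of partner B, 7.2 kcal/mol. Counting the contact between the bent partners, the 21.7 kcal/mol of electronic energy to distort partner A, the 7.2 kcal/mol of electronic energy to distort partner B and the electronic interaction energy of -18.9 kcal/mol between them add up to the barrier of 10.0 kcal/mol in electronic energy above the separated molecules at B3LYP-D3(BJ)/def2-SVP in the gas phase.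

So how high is the climb with the second functional? The calculation gives a barrier of 14.2 kcal/mol above the separated molecules, in electronic energy at ωB97X-D/def2-SVP//B3LYP-D3(BJ)/def2-SVP in the gas phase. Where does the step end? The ring closes with a -38.6 kcal/mol reaction energy between the separate, relaxed molecules of the two sides, in electronic energy at ωB97X-D/def2-SVP//B3LYP-D3(BJ)/def2-SVP in the gas phase. On the same geometries the more reliable ωB97M-V/def2-TZVP gives this step a barrier of 16.4 kcal/mol and a reaction energy of -33.8 kcal/mol.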